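Let us start with what sits on the reacting atoms in `C[NH:2][CH3:7]` and `C/[N:8]=[CH:1]/N`. N2 carries a hydrogen and two methyl groups, and C7 is the carbon of one of those methyl groups. C1 carries a hydrogen and an amino group, and a double bond joins it to N8, which bears a methyl group of its own.

Now you look at the other side: `C[N:8]([C@@H:1](N)[NH:2]C)[CH3:7]`. Compare the labels with me. What does N8 carry here? It carries C1, C7 and its own methyl group. And C1? It keeps its hydrogen and its amino group, and it has gained N2. What about N2? It keeps its hydrogen and its other methyl group. So the methyl group of C7 has moved from one nitrogen to the other, and N2 has moved onto C1.

Which bonds change, then? C1-N2 forms, N8-C7 forms, C7-N2 breaks, and C1-N8 drops to a single bond. At the transition state, C1, N2, C7 and N8 form a ring of four atoms.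

Before we follow the path, a word on the numbers: energies are given in electronic energy at B3LYP-D3(BJ)/def2-SVP in the gas phase, unless something else is named, and a barrier is counted from the complex of the two partners, and the bond orders are of Wiberg's kind, in the IAO basis. Now to the path itself, from the reactant end to the product end.

Do these bonds change together or one after the other? Along the path C1-N2 changes before N8-C7, and along the path C7-N2 lags behind C1-N2. The path runs in one stage.

Keep your eye on N2 and its neighbours C1 and C7, and on N8 as well. At 50% of the stretch of the path in which the bonds change the electronic energy at B3LYP-D3(BJ)/def2-SVP in the gas phase is 83.1 kcal/mol above the complex of the two partners, with C1-N2 at 1.61 Å (bond order 0.70), N8-C7 at 2.31 Å (0.20), C7-N2 at 1.86 Å (0.73).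

Where does the transition state lie? The transition state comes at 62% of the stretch of the path in which the bonds change, and judged by how far the bond changes have come, the transition state is late.

How high is it? The calculation gives a barrier in electronic energy above the complex of the two partners at B3LYP-D3(BJ)/def2-SVP in the gas phase that comes to 88.7 kcal/mol. Right beside it stands a barrier in electronic energy above the complex of the two partners at ωB97M-V/def2-TZVP//B3LYP-D3(BJ)/def2-SVP in the gas phase that comes to 89.8 kcal/mol.

At that saddle point, how does C1-N2 stand against the two bonds at C7? At the transition state, N8-C7 is less advanced than C1-N2, and at the transition state, C7-N2 is less advanced than C1-N2.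

Now turn to C7 and the two nitrogens on either side of it. At 97% of the stretch of the path in which the bonds change the electronic energy at B3LYP-D3(BJ)/def2-SVP in the gas phase is 56.0 kcal/mol above the complex of the two partners, with C1-N2 at 1.46 Å (bond order 0.96), N8-C7 at 1.85 Å (0.89), C7-N2 at 2.33 Å (0.06).

At 97% of that stretch the path is not yet at its end: the energy there lies 53.1 kcal/mol above the minimum at the product end of the path. Next comes a 2.9 kcal/mol reaction energy in electronic energy between the minima at the two ends of the path at B3LYP-D3(BJ)/def2-SVP in the gas phase.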